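Notes to self, diazo ketone plus vinyl sulfide. Start at the reactant end, with every bond still as drawn. One partner is `CC(=O)[CH:5]=[N+:6]=[N-:4]`: an acetyl group on C5, then C5 doubly bonded to N6, which carries the formal positive charge, and N6 doubly bonded to the terminal N4, which carries the formal negative charge. The other partner is `CS/[CH:9]=[CH:7]/C`: a trans alkene in which C9 holds the methylthio group and C7 holds a methyl group.

The product is `CS[C@H:9]1[C@H:5](C(C)=O)[N:6]=[N:4][C@@H:7]1C`. It contains a ring of five atoms: C5, N6, N4, C7 and C9. Reading the ring against the starting materials tells me what has to happen. C5-C9 forms, and N4-C7 forms. So the acetyl-bearing carbon ends up next to the sulfur-bearing carbon, and the terminal nitrogen ends up on the methyl-bearing carbon. C5-N6 drops to a single bond. C9-C7 drops to a single bond. N6 and N4 are drawn with a double bond on both sides of the arrow, and both formal charges are gone in the product.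

At the saddle point the reacting atoms form a ring of five atoms, and the acetyl carbonyl group is s-trans to the reacting C5-N6 double bond.

Questions to carry along the path. Where in the stretch of bond change does the transition state sit? Do the bond changes come in one go or in separate phases? How long are the two new contacts at each stop, and where does the energy stand there? How high is the barrier?

Two conventions to fix, then the walk. On bonding, by bond order is meant the Wiberg bond order in the IAO basis. On energies, unless something else is named, an energy here is an electronic energy at B3LYP-D3(BJ)/def2-SVP in the gas phase, and a barrier is counted from the complex of the two partners.

The opening stop is in the lower part of the stretch, and the things to look at are the two contacts between the partners. 25% into the stretch of the path in which the bonds change, the electronic energy at B3LYP-D3(BJ)/def2-SVP in the gas phase stands at 21.0 kcal/mol above the complex of the two partners; C5-C9 is 2.43 Å long (bond order 0.17), N4-C7 is 2.28 Å long (0.20).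

Next thing to locate is the top. According to the calculation, the transition state lies at 41% of the stretch of the path in which the bonds change. As a verdict on its character, judged by how far the bond changes have come, the transition state is early.

Now the barrier itself. The climb along this path comes out as a 23.7 kcal/mol barrier in electronic energy above the complex of the two partners at B3LYP-D3(BJ)/def2-SVP in the gas phase. A single-point energy on the same geometries gives a 25.4 kcal/mol barrier in electronic energy above the complex of the two partners at ωB97M-V/def2-TZVP//B3LYP-D3(BJ)/def2-SVP in the gas phase.

Then the question of phases. For the way the changes are spread, along the path the bonds change in one stage. The midpoint of each new bond is given separately. For the carbon-carbon contact, C5-C9 reaches half of its change at 52% of the stretch of the path in which the bonds change. For the nitrogen-carbon contact, N4-C7 reaches half of its change at 49% of that stretch.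

What remains is the product end of the stretch. There I want to see the two ring-closing bonds again, with their lengths and bond orders, and the energy relative to the starting complex. 96% into the stretch of the path in which the bonds change, the electronic energy at B3LYP-D3(BJ)/def2-SVP in the gas phase stands at 9.3 kcal/mol below the complex of the two partners; C5-C9 is 1.66 Å long (bond order 0.91), N4-C7 is 1.61 Å long (0.91).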